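Which groups sit on the reacting atoms, as drawn? One molecule is `Br[C:5]#[N+:4][O-:9]`, a chain of C5, N4 and O9 with a bromine on C5 as its one substituent. N4 carries the formal positive charge and O9 the formal negative one. The other molecule is `C[C:7]1=[CH:2]CCCC1=O`, a ketone with a six-membered ring. Its double bond runs between C7 and C2. C7 bears a methyl group and is joined directly to the carbonyl carbon of the ring. C2 bears one hydrogen and is joined to a methylene group of the ring.

What does the whole step look like? The reaction as drawn is `Br[C:5]#[N+:4][O-:9].C[C:7]1=[CH:2]CCCC1=O>>C[C@@:7]12C(=O)CCC[C@@H:2]1[O:9][N:4]=[C:5]2Br`. As drawn, from left to right, this step is a 1,3-dipolar cycloaddition of a nitrile oxide to an alkene.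

Which bonds form? Two bonds form. C5-C7 forms, a new bond from the bromine-bearing carbon to the methyl-bearing ring carbon. O9-C2 forms, a new bond from the oxygen of the nitrile oxide to the ring carbon that holds the hydrogen.

Which drawn bonds change their order? C7-C2 drops to a single bond. C5-N4 is drawn as a triple bond in the reactant and as a double bond in the product. The drawing shows no bond broken outright, and the two formal charges are gone from the product.

What stands on each of these atoms in the product, `C[C@@:7]12C(=O)CCC[C@@H:2]1[O:9][N:4]=[C:5]2Br`? C7 holds four carbon neighbours: the methyl group, the carbonyl carbon, C2 and C5. C2 holds its hydrogen, the ring methylene group, C7 and O9. C5 still bears the bromine and is joined to N4, and N4 is joined to O9. The six-membered ring and its carbonyl group are still there. Another ring runs through C7, C5, N4, O9 and C2, and the C7-C2 bond belongs to both rings.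

What do the reacting atoms make at the saddle point? There C5, N4, O9, C2 and C7 form a ring of five atoms.

How far along the path does that saddle point lie?

A bond's progress is the share made of its change in Wiberg bond order from end to end of the path; the energies, electronic, in the gas phase, at B3LYP-D3(BJ)/def2-SVP, count from the complex of the two partners. This step's barrier is 11.7 kcal/mol and its reaction energy -37.7 kcal/mol. At the saddle point C5-C7 measures 2.30 Å (bond order 0.23) and O9-C2 measures 2.28 Å (bond order 0.23).

At the saddle point the two forming bonds have come 24% of their way on the mean; its class, 1,461 steps computed alike, has a median of 26%, with eight of ten from 21% to 31%: this step lies inside that span. Of these steps the half with a reaction energy of -34.6 kcal/mol or under has its saddle points at a median of 24%, the other half at 29%: in this class the bonds have come less far at the saddle points of the more downhill steps; this step is of the more downhill half. Three classes, computed alike and ordered by their median reaction energies, each with that median and, behind it, the median of how far the bonds have come at its saddle points: this step's class, 1,461 steps: -34.6 kcal/mol, 26%; a [3,3]-sigmatropic rearrangement of an allylic cyanate or thiocyanate to an isocyanate or isothiocyanate, 162 steps: -29.8 kcal/mol, 38%; a loss of dihydrogen from a five-membered ring (a 1,4-elimination across the ring), 128 steps: +10.1 kcal/mol, 47%. On a next step of this step's class allow for 5 points to either side of the class's median: eight of ten or more of its steps lie within that; less far the more downhill that next step is. This step's reaction energy is better taken from ωB97M-V/def2-TZVP, which on the same geometries gives -47.3 kcal/mol. At ωB97M-V/def2-TZVP the median reaction energy for this step's class would be about -45 kcal/mol in place of -34.6 kcal/mol.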